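`C[S:7]Cc1ccc(F)cc1.C[CH:1](C)[Br:6]`

Look first at the two molecules as drawn. In the sulfide, S7 carries a methyl group and a benzyl group with fluorine at the para position of its ring. In the other molecule, C1 carries two methyl groups, one hydrogen and Br6. Here is the whole step: `C[S:7]Cc1ccc(F)cc1.C[CH:1](C)[Br:6]>>C[S@@+:7](Cc1ccc(F)cc1)[CH:1](C)C.[Br-:6]`. As drawn, from left to right, this step is a bimolecular alkylation of a sulfide by an alkyl halide to a sulfonium salt.

What has to change? The new bond S7-C1 forms and C1-Br6 breaks. Now count the charges: two neutral molecules go in, and a sulfonium cation and a bromide anion come out. S7 then bears three carbon groups and a formal positive charge.

What would you expect from these structures alone? The forecaster reasoned that the sulfur should be a good, soft nucleophile. It expected the two methyl groups on C1 to raise the barrier above that of a primary alkylation. The forecaster argued that the bromide would leave well and that the polarizable sulfur would keep the transition state loose. The polar continuum was thought to stabilise the developing separation of charge as well.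

And the energy of the whole step? The forecaster reasoned that the continuum would stabilise both new ions. It judged that the new sulfur-carbon bond on a secondary carbon would be a little weaker. It expected a step close to thermoneutral and slightly below its start.

So how high is the climb? Fix your terms first: what follows is electronic energy at ωB97M-V/def2-TZVP on geometries from B3LYP-D3(BJ)/ma-def2-SVP (with p functions on hydrogen) in a conductor-like polarizable continuum model of acetonitrile wherever nothing else is named, with each barrier counted from the separated molecules; the geometries were optimised in that medium too. For this saddle point the calculation finds a barrier in electronic energy above the separated molecules at ωB97M-V/def2-TZVP//B3LYP-D3(BJ)/ma-def2-SVP (with p functions on hydrogen) in a conductor-like polarizable continuum model of acetonitrile that comes to 19.1 kcal/mol. The blind forecast of 24.0 kcal/mol for the barrier in electronic energy above the separated molecules at ωB97M-V/def2-TZVP//B3LYP-D3(BJ)/ma-def2-SVP (with p functions on hydrogen) in a conductor-like polarizable continuum model of acetonitrile came out 4.9 kcal/mol too high.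

Now keep that saddle point fixed and change only the kind of energy you quote it in. What does zero-point energy do? Going from electronic energy to electronic energy with zero-point energy at B3LYP-D3(BJ)/ma-def2-SVP (with p functions on hydrogen) in a conductor-like polarizable continuum model of acetonitrile moves the barrier, counted from the separated molecules, by 0.4 kcal/mol, which counts as about the same. The barrier itself then stands at a barrier in electronic energy with zero-point energy above the separated molecules at ωB97M-V/def2-TZVP//B3LYP-D3(BJ)/ma-def2-SVP (with p functions on hydrogen) in a conductor-like polarizable continuum model of acetonitrile that comes to 18.7 kcal/mol. What about enthalpy? Going from electronic energy to enthalpy at B3LYP-D3(BJ)/ma-def2-SVP (with p functions on hydrogen) in a conductor-like polarizable continuum model of acetonitrile moves the barrier, counted from the separated molecules, by 0.2 kcal/mol, which counts as about the same. The calculation here arrives at a barrier in enthalpy above the separated molecules at ωB97M-V/def2-TZVP//B3LYP-D3(BJ)/ma-def2-SVP (with p functions on hydrogen) in a conductor-like polarizable continuum model of acetonitrile that comes to 19.3 kcal/mol.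

Next comes free energy, with the harmonic treatment taken up before any other. You now read a barrier in free energy (harmonic, 1 atm) above the separated molecules at ωB97M-V/def2-TZVP//B3LYP-D3(BJ)/ma-def2-SVP (with p functions on hydrogen) in a conductor-like polarizable continuum model of acetonitrile that comes to 28.9 kcal/mol. Going from electronic energy to free energy (harmonic, 1 atm) at B3LYP-D3(BJ)/ma-def2-SVP (with p functions on hydrogen) in a conductor-like polarizable continuum model of acetonitrile raises the barrier, counted from the separated molecules, by 9.8 kcal/mol. And the low modes? Treated after Grimme, they give a barrier in free energy (low modes after Grimme, 1 atm) above the separated molecules at ωB97M-V/def2-TZVP//B3LYP-D3(BJ)/ma-def2-SVP (with p functions on hydrogen) in a conductor-like polarizable continuum model of acetonitrile that comes to 30.9 kcal/mol. Going from electronic energy to free energy (low modes after Grimme, 1 atm) at B3LYP-D3(BJ)/ma-def2-SVP (with p functions on hydrogen) in a conductor-like polarizable continuum model of acetonitrile raises the barrier, counted from the separated molecules, by 11.8 kcal/mol.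

One choice is left, the standard state. What is that? It is the reference pressure or concentration of the dissolved molecules to which a free energy is referred. Move the harmonic free energy to the other standard state and you find a barrier in free energy (harmonic, 1 M) above the separated molecules at ωB97M-V/def2-TZVP//B3LYP-D3(BJ)/ma-def2-SVP (with p functions on hydrogen) in a conductor-like polarizable continuum model of acetonitrile that comes to 27.0 kcal/mol. Going from electronic energy to free energy (harmonic, 1 M) at B3LYP-D3(BJ)/ma-def2-SVP (with p functions on hydrogen) in a conductor-like polarizable continuum model of acetonitrile raises the barrier, counted from the separated molecules, by 7.9 kcal/mol. With the low modes after Grimme, that same move leaves you with a barrier in free energy (low modes after Grimme, 1 M) above the separated molecules at ωB97M-V/def2-TZVP//B3LYP-D3(BJ)/ma-def2-SVP (with p functions on hydrogen) in a conductor-like polarizable continuum model of acetonitrile that comes to 29.0 kcal/mol. Going from electronic energy to free energy (low modes after Grimme, 1 M) at B3LYP-D3(BJ)/ma-def2-SVP (with p functions on hydrogen) in a conductor-like polarizable continuum model of acetonitrile raises the barrier, counted from the separated molecules, by 9.9 kcal/mol.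

Where does the step lead? The path has a reaction energy in electronic energy between the minima at the two ends of the path at ωB97M-V/def2-TZVP//B3LYP-D3(BJ)/ma-def2-SVP (with p functions on hydrogen) in a conductor-like polarizable continuum model of acetonitrile that comes to -9.4 kcal/mol. It also has a reaction energy in electronic energy between the minima at the two ends of the path at B3LYP-D3(BJ)/ma-def2-SVP (with p functions on hydrogen) in a conductor-like polarizable continuum model of acetonitrile that comes to -9.6 kcal/mol. The step shows a reaction energy in electronic energy between the separate, relaxed molecules of the two sides at ωB97M-V/def2-TZVP//B3LYP-D3(BJ)/ma-def2-SVP (with p functions on hydrogen) in a conductor-like polarizable continuum model of acetonitrile that comes to -5.4 kcal/mol. On the energy of the whole step, the blind forecast of -3.0 kcal/mol for the reaction energy in electronic energy between the separate, relaxed molecules of the two sides at ωB97M-V/def2-TZVP//B3LYP-D3(BJ)/ma-def2-SVP (with p functions on hydrogen) in a conductor-like polarizable continuum model of acetonitrile came out 2.4 kcal/mol too high.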